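At the reactant end of the path, every bond still stands as drawn on the left of this reaction: `[CH3:5][OH:3].CC(C)O[C@@H](C)[CH:6]=[O:7]>>[CH2:5]=[O:3].CC(C)O[C@@H](C)[CH2:6][OH:7]`. The step drawn here, read from left to right, is an uncatalysed transfer of two hydrogens from an alcohol to a carbonyl group.

The left side holds two molecules. One is methanol, `[CH3:5][OH:3]`. Its carbon, C5, carries three hydrogens and the oxygen O3; H5 is one of those three hydrogens, and H3 is the hydroxyl hydrogen on O3. C5 bears no carbon group at all. The other molecule is the aldehyde `CC(C)O[C@@H](C)[CH:6]=[O:7]`. Its carbonyl carbon is C6, double-bonded to the oxygen O7, and C6 carries one hydrogen of its own. O7 carries nothing else. The neighbour of C6 is a stereocentre, a carbon that bears a methyl group, a hydrogen and the oxygen of an isopropoxy group. So the reacting carbon of the aldehyde has an ether oxygen on the atom next to it, while the reacting carbon of the methanol has hydrogens and O3 around it.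

Now the changes, read off the two sides. H5 moves from C5 to C6: H5-C5 breaks and H5-C6 forms. H3 moves from O3 to O7: O3-H3 breaks and H3-O7 forms. That makes two bonds that form and two that break, all of them bonds to hydrogen, all in the same step. Between the heavy atoms nothing is cut or joined. C5-O3 rises to a double bond, and C6-O7 drops to a single bond.

The right side then holds `[CH2:5]=[O:3]`, which is formaldehyde, with C5 carrying two hydrogens and O3 carrying none. Beside it stands `CC(C)O[C@@H](C)[CH2:6][OH:7]`, a primary alcohol, in which C6 carries two hydrogens and O7 carries the former H3. The stereocentre keeps its methyl group, its hydrogen and its isopropoxy group, and no bond at that carbon changes. Each side of the arrow therefore has one alcohol and one carbonyl compound, and the two hydrogens have changed partners.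

At B3LYP-D3(BJ)/def2-SVP in the gas phase: electronic energies, counted from the complex of the two partners; a bond's progress is the share made of its change in Wiberg bond order between the path's two ends. This step's barrier is 30.6 kcal/mol and its reaction energy +6.0 kcal/mol. At the saddle point H5-C6 measures 1.33 Å (bond order 0.46), H3-O7 measures 1.18 Å (bond order 0.45), H5-C5 measures 1.34 Å (bond order 0.47) and O3-H3 measures 1.20 Å (bond order 0.42). On the mean the four forming and breaking bonds have come 50% of their way at the saddle point; the 93 steps of its class computed alike show a median of 51%, eight of ten between 48% and 53%: this step lies inside that span. Up to a reaction energy of +5.8 kcal/mol, their median, these steps make up the less uphill half, with saddle points at a median of 50%; the other half at 52%: in this class the bonds have come less far at the saddle points of the less uphill steps; this step is of the more uphill half. Three classes, computed alike and ordered by their median reaction energies, each with that median and, behind it, the median of how far the bonds have come at its saddle points: a Diels-Alder reaction with an alkyne as the dienophile, 78 steps: -54.9 kcal/mol, 29%; a propargyl Claisen-type [3,3]-sigmatropic rearrangement to an allene, 190 steps: -24.2 kcal/mol, 38%; this step's class, 93 steps: +5.8 kcal/mol, 51%. Eight of ten or more of the steps of this step's class keep within 3 points of its median; allow for as much on a next step of the class; less far the less uphill that next step is.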